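How high is the barrier of this step? Before you reach for an answer, look at the drawing.

`[Pd+:5](<-[OH:2][B-:8](O)([c:4]1ccc(cc1)F)[OH:1])(<-[P:3](C(C)(C)C)(c1c(-c2ccccc2)cccc1)C(C)(C)C)[c:6]1cn(c(=O)nc1[O:7]C)COC(CO)CO>>[Pd:5](<-[P:3](c1c(cccc1)-c1ccccc1)(C(C)(C)C)C(C)(C)C)([c:4]1ccc(F)cc1)([c:6]1c([O:7]C)nc(n(c1)COC(CO)CO)=O)<-[OH:2][B:8](O)[OH:1]`

The step is the transmetalation of an aryl boronate to palladium. Begin with palladium, and read what sits on it. Pd5 holds P3, the ring carbon C6, and O2, a hydroxyl oxygen that also sits on B8. P3 belongs to biphenylyl di-tert-butylphosphine. C6 belongs to a pyrimidinone ring. Beside C6 stands the ring carbon that carries a methoxy group through O7, and the ring nitrogen carries a side chain with an ether oxygen and two hydroxymethyl arms. The source of coordinates and energies is OrbMol v2, a neural network potential. Now turn to boron. B8 holds O2, two further hydroxyl groups, one of them bearing H1, and C4 of a fluorophenyl ring. Palladium carries a positive mark on the left of the arrow and boron a negative one, and on the right neither mark appears. The group that moves is the fluorophenyl ring. The bond Pd5-C4 is completed, and C4-B8 is lost.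

What does the drawing leave open? Where does C4 stand before the transfer? Which groups face each other round palladium? How far has the transfer gone at the saddle, and does H1 ever reach O7? Take these in turn.

At the start C4 is bound to B8 and already reaches the fourth site on Pd5. Around Pd5, C4 faces P3 and O2 faces C6 at the saddle. No further arrangement of the groups round palladium was computed. At the transition state Pd5-C4 reads 2.16 Å; it is 2.33 Å in the first minimum and 2.02 Å in the second minimum. C4-B8 passes from 1.66 Å in the first minimum to 1.96 Å in the transition structure. At the saddle point B8-O2 stands at 1.49 Å; it is 1.57 Å in the first minimum and 1.40 Å in the second minimum. At the transition state Pd5-P3 reads 2.36 Å; it is 2.30 Å in the first minimum and 2.47 Å in the second minimum. Pd5-C6 is 1.99 Å at all three points. The angle C4-Pd5-O2 is 70° in the first minimum, 77° at the saddle point and 85° in the second minimum. In the first minimum the sum of the three oxygen-boron-oxygen angles at B8 is 329°, at the saddle point 341°, in the second minimum 360°. And H1? The contact H1···O7 moves from 3.5 Å in the first minimum to 2.2 Å at the saddle point and to 2.1 Å in the second minimum.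

Now return to your opening question. Gas-phase electronic energy is meant, counted from the first minimum. The path crosses a saddle point 7.6 kcal/mol above the start. The path was traced from a single initial conformer. And where does it finish? The step ends 9.0 kcal/mol below its start, which leaves 16.6 kcal/mol for the reverse step. The potential approximates ωB97M-V with def2-TZVPD.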